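What catches the eye first in `C(/c1cnccc1)=C\C=C\[C:5](/[CH:8]=[CH:6]/c1cccnc1)=O.C[S-:1]>>C(\c1cccnc1)=C/C=C/[C:5]([O-])=[CH:8]\[C@@H:6](c1cccnc1)[S:1]C`? The forecaster pictured a soft sulfur anion attacking C6, with the negative charge flowing through C8 and C5 onto the oxygen. This is a conjugate addition of a thiolate to an unsaturated carbonyl compound.

What do the drawings themselves settle? In the reactants the sulfur bears the negative charge, and C5 carries the carbonyl oxygen between two unsaturated arms, each ending in a pyridyl ring. In the product C6 bears the sulfur, a hydrogen and a pyridyl ring, and the oxygen bears the negative charge. The new bond is C6-S1. C8-C6 turns into a single bond, as does the bond from C5 to the oxygen, and C5-C8 becomes double. The longer arm on C5 is drawn alike on both sides.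

How high should the barrier be? In the gas phase the thiolate was expected to be highly nucleophilic, and the intrinsic barrier should be small. The forecaster reasoned that the sulfur anion would begin in stabilizing contacts with polarized carbon-hydrogen bonds on the vinyl and pyridyl units. It reasoned that part of this stabilization would be given up as the sulfur moved to its approach at C6. The aryl group on C6 and its lost conjugation should add somewhat to the barrier. The forecaster judged the acceptor to be very good, which should keep the barrier low.

How long should the new bond be at the saddle point? The forecaster judged that the step would be exothermic or close to it, with a well stabilized enolate. It concluded that the transition state should come early. A large sulfur atom and an early transition state should leave the forming bond considerably stretched.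

What, then, does the calculation give for the barrier? Both geometries and energies were obtained with the neural network potential OrbMol v2. The potential was trained to match ωB97M-V/def2-TZVPD. Energies and geometries both include a correction from a small network trained on like steps at the potential's target DFT level. Gas-phase electronic energy is meant, measured from the partners' complex. The step faces an activation barrier of 8.0 kcal/mol. The blind forecast of 6.0 kcal/mol for the barrier came out 2.0 kcal/mol too low. The start is one located arrangement of the partners, in one conformer, which need not be the lowest.

And the balance of the step as a whole? Here the calculation shows a reaction energy that comes to 2.2 kcal/mol between the minima at either end.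

How far have the bonds changed at the transition state? Bond orders (Wiberg) and charges stem from GFN2-xTB. The optimised structure has a bond order of 0.21 for C6-S1 in the transition structure, beside a bond order of 1.60 for C8-C6 and a bond order of 1.14 for C5-C8.

What of the length of the new bond? The computed geometries have a C6-S1 distance of 1.90 Å at the path's end, and C6-S1 measuring 2.72 Å at the saddle. The forecast of 2.50 Å for C6-S1 was 0.22 Å too short.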